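Which bonds have to be made and broken in the step `CC(C)(C)/[C:5](=[N:2]\C)[C:1](C)=[N+:9]=[N-:6]>>CC(C)(C)[c:5]1[n:2](C)[n:6][n:9][c:1]1C`, and what sits at the reacting atoms?

The step drawn here, read from left to right, is a ring closure of an alpha-diazoimine to a 1,2,3-triazole.

One bond has to be made, N2-N6, and it joins the imine nitrogen to the end nitrogen of the diazo group. No connection between two atoms has to be broken. C5-C1, drawn single on the left, gains double-bond character, and N2-C5 and C1-N9, drawn double on the left, drop to single bonds. The reactant is an open chain, neutral overall. C5 carries the tert-butyl group and is double-bonded to N2, which carries a methyl group. C5 is also bonded to C1, which carries a second methyl group and a double bond to N9. N9 bears a formal positive charge, and N6, double-bonded to it, bears a formal negative charge. The product is an uncharged triazole, a five-membered ring of two carbons and three nitrogens in an unbroken row. In this ring N9 lies between N6 and C1, and N2 has three neighbours: C5, N6 and its methyl carbon. The tert-butyl group on C5 stands next to the methyl groups on N2 and C1.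

The comparison is of electronic energies in the gas phase; both levels are run on one set of geometries, from B3LYP-D3(BJ)/def2-SVP; each reaction energy is taken between the reactant and the product, each at its lowest located minimum. This step's reaction energy reads -31.8 kcal/mol at B3LYP-D3(BJ)/def2-SVP and -37.8 kcal/mol at ωB97M-V/def2-TZVP; the shift is -6.0 kcal/mol. For this class (92 counted steps), the shift has its median at -4.5 kcal/mol; -5.7 kcal/mol to -3.9 kcal/mol holds eight of ten; this step is among those counted and lies under that span. As to a further step of the class, the estimate of the reaction energy at ωB97M-V/def2-TZVP is the value at B3LYP-D3(BJ)/def2-SVP less 4.5 kcal/mol; 1.2 kcal/mol is the margin (how far that span reaches from its median); the margin tells how well the one level can stand in for the other in this class, not how accurate either is. Worked on this step, -31.8 kcal/mol less 4.5 kcal/mol makes -36.3 kcal/mol; the value computed at ωB97M-V/def2-TZVP is -37.8 kcal/mol; the two values lie 1.5 kcal/mol apart, outside the margin.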